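Start with the frontier orbitals, and with whose they are: partner A is `[CH:2]#[CH:7]`, which bears C2 and C7, and partner B is `CC(C)[S:6][OH:1]`, which bears O1, H1 and S6. The calculation places the HOMO of partner A at -8.0 eV at B3LYP-D3(BJ)/def2-SVP and the LUMO of partner A at 1.0 eV at B3LYP-D3(BJ)/def2-SVP. Partner B has the HOMO of partner B at -6.1 eV at B3LYP-D3(BJ)/def2-SVP and the LUMO of partner B at -0.2 eV at B3LYP-D3(BJ)/def2-SVP. Which filled orbital lies nearer the empty orbital of the other partner? The gap from the HOMO of partner B to the LUMO of partner A at B3LYP-D3(BJ)/def2-SVP, 7.0 eV, is smaller than the gap from the HOMO of partner A to the LUMO of partner B at B3LYP-D3(BJ)/def2-SVP, 7.8 eV. Orbital energies of separate molecules say nothing yet about bonds, so the drawing has to come next: `[CH:2]#[CH:7].CC(C)[S:6][OH:1]>>CC(C)[S@@:6]([CH:7]=[CH2:2])=[O:1]`. The step drawn here, read from left to right, is a syn addition of a sulfenic acid to an alkyne over five centres, giving the vinyl sulfoxide.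

What must change? Two bonds form and one breaks: H1 leaves O1 for C2, and C7 bonds to S6. The triple bond C2-C7 ends as a double bond, and so does the single bond O1-S6. C2 and C7 each carry one hydrogen and no other group, while S6 carries an isopropyl group as well as O1. Three things have to be known before any energy is worth asking about. How long are the reacting bonds at the saddle point? How far has each one come? Which partner gives electrons?

The lengths can be stated directly. The saddle point has 1.50 Å for C2-H1 and 2.35 Å for C7-S6 and 1.13 Å for O1-H1 at the transition state. For scale, the path starts with O1-H1 measuring 0.98 Å at the reactant end of the path and ends with C2-H1 measuring 1.10 Å at the product end of the path and C7-S6 measuring 1.81 Å. Lengths of different bonds are poor rulers of progress, and a second measure is needed. The charges are IAO charges and the bond orders are of Wiberg's kind, in the IAO basis, at B3LYP-D3(BJ)/def2-SVP. What does that measure give for the travelling hydrogen? C2-H1 stands at 34% of its change in bond order at the transition state, and O1-H1 stands at 34% of its change in bond order. O1-H1 and C2-H1 are about equally far along at the transition state. And the remaining bond? C7-S6 stands at 46% of its change in bond order at the transition state. Where between the two ends does this put the structure? The saddle point is early, and along the path the bonds change in one stage.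

What motion carries the system across? The optimised structure has a single imaginary frequency of 645i cm-1, and of the stretching of the three forming and breaking bonds in the imaginary mode, C2-H1 makes up 59%.

Now the question of electrons. Partner B has given up 0.19 e of charge at the transition state, and partner A has taken up 0.19 e of charge at the transition state. Which atoms show it? S6 carries a charge of 0.29 e on S6 at the reactant end of the path, then a charge of 0.59 e on S6 at the transition state. C2 carries a charge of -0.20 e on C2 at the reactant end of the path, then a charge of -0.34 e on C2 at the transition state.

Only now do energies have something to describe. What follows is electronic energy at ωB97M-V/def2-TZVP on geometries from B3LYP-D3(BJ)/def2-SVP in the gas phase, with each barrier counted from the complex of the two partners, wherever nothing else is named. What does it cost to bend each partner into shape? The electronic distortion energy of partner B at B3LYP-D3(BJ)/def2-SVP in the gas phase, 15.0 kcal/mol, is smaller than that of partner A, 17.9 kcal/mol. What do the bent partners get back from each other? The calculation has an electronic interaction energy of -25.4 kcal/mol between the two distorted partners at the transition state at B3LYP-D3(BJ)/def2-SVP in the gas phase. How high is the climb from the complex? It comes out as a 17.9 kcal/mol barrier at ωB97M-V/def2-TZVP//B3LYP-D3(BJ)/def2-SVP in the gas phase, in electronic energy, above the complex of the two partners. And where does the step end? The path closes with a reaction energy of -27.1 kcal/mol at ωB97M-V/def2-TZVP//B3LYP-D3(BJ)/def2-SVP in the gas phase, in electronic energy, between the minima at the two ends of the path.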